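Look at the bonds with me: they are where this case begins. The reactant is `CC(C)([C:7](O)=[O:3])[CH:8]([NH2:9])[CH3:2]` and the product is `[H]/[N:9]=[CH:8]/C(C)(C)[C:7](O)([OH:3])[CH3:2]`. Which bonds form? C2-C7 forms, and O3-H9 forms. Which bonds break? C8-C2 breaks, and N9-H9 breaks. Read it off the drawings: the methyl carbon C2 leaves C8 and ends up on the acid carbon C7, while H9 leaves the nitrogen N9 and ends up on the oxygen O3. In the drawn structures C8-N9 rises to a double bond and C7-O3 drops to a single bond. At the saddle point the reacting atoms form a ring of six atoms. Now the question that lets you estimate something with no computer at hand: which other reactions change the same bonds?

The class is defined by the bonds that form, break and change their bond order (C2-C7 and O3-H9 form, C8-C2 and N9-H9 break, and C8-N9 and C7-O3 change their bond order), by one reactant molecule and by the RGD1 data set, computed anew at B3LYP-D3(BJ)/def2-SVP; nothing else is shared by rule. The numbers of the class are counted over 47 of the reactions of this class from the RGD1 data set that we have computed anew, each with a path of our own that joins its two ends.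

Before you lean on such a collection, ask how closely it predicts its own members. For that you need a convention for the energies: barriers are counted from the minimum at the reactant end of the path; unless something else is named they are given in electronic energy, in the gas phase, at ωB97M-V/def2-TZVP//B3LYP-D3(BJ)/def2-SVP. Tested on itself, the card shows a mean absolute error of 12.1 kcal/mol for the card's own estimate of the barrier in electronic energy (the median of the other members), each member left out in turn.

Where does the collection sit? Its middle is a median barrier of the class of 69.4 kcal/mol in electronic energy above the minimum at the reactant end of the path. That number is your anchor. How wide is the spread around it? At one end you find a 10th-percentile barrier of the class of 50.7 kcal/mol. At the other end stands a 90th-percentile barrier of the class of 89.9 kcal/mol.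

What does this give for our amino acid? Here is the outcome: the class card's estimate of 69.3 kcal/mol for the barrier in electronic energy above the minimum at the reactant end of the path at ωB97M-V/def2-TZVP//B3LYP-D3(BJ)/def2-SVP in the gas phase, made without this reaction, came out 10.0 kcal/mol too low. The estimate is a statement drawn from neighbours. The path of this reaction itself yields a barrier of 79.3 kcal/mol in electronic energy above the minimum at the reactant end of the path at ωB97M-V/def2-TZVP//B3LYP-D3(BJ)/def2-SVP in the gas phase. And where does the product end up? The two ends of the path are separated by a reaction energy of 19.4 kcal/mol in electronic energy between the minima at the two ends of the path at ωB97M-V/def2-TZVP//B3LYP-D3(BJ)/def2-SVP in the gas phase.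

Now the geometry of the saddle point. What do the neighbours say about the carbon that migrates? Among them you meet a median C2-C7 length of 1.97 Å at the transition states of the class and a 10th-percentile C2-C7 length of 1.75 Å. For the bond that the migrating carbon gives up, there is a 10th-percentile C8-C2 length of 2.14 Å. Can you carry these lengths over to our case? For the new carbon-carbon bond, the class card's estimate of 1.97 Å for C2-C7 at the transition state, made without this reaction, came out 0.08 Å too short. For the old one, the class card's estimate of 2.38 Å for C8-C2 at the transition state, made without this reaction, came out 0.03 Å too short. Then the two bonds to H9: the class card's estimate of 1.57 Å for O3-H9 at the transition state, made without this reaction, came out exactly right, and the class card's estimate of 1.08 Å for N9-H9 at the transition state, made without this reaction, came out exactly right. The optimised saddle point of this reaction has lengths of 2.05 Å for C2-C7 and 1.57 Å for O3-H9 and 2.41 Å for C8-C2 and 1.08 Å for N9-H9 at the transition state.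

How far has the hydrogen come compared with the carbon? One definition is needed here: bond orders are Wiberg bond orders in the IAO basis, at B3LYP-D3(BJ)/def2-SVP. On that scale at the transition state, C2-C7 is further along than O3-H9, and C8-C2 is further along than N9-H9 at the transition state. And the two bonds to H9 against one another? The answer is that at the transition state, N9-H9 and O3-H9 are about equally far along.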